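Look first at what sits where on the two drawings. The aldehyde `[O:8]=[CH:5]Cc1ccncc1` is common to both reactions: C5 is its carbonyl carbon, O8 is its oxygen, and C5 carries a methylene linked to a pyridine ring. One partner is the diene `[CH2:4]=[CH:9]/[CH:2]=[CH:6]/C`, the other the diene `[CH2:4]=[CH:9][CH:2]=[CH2:6]`. The ends of each diene are C4 and C6, and C4 is a bare methylene end in both. With labels, the methyl member is `C/[CH:6]=[CH:2]/[CH:9]=[CH2:4].c1cc(C[CH:5]=[O:8])ccn1>>C[C@H:6]1[CH:2]=[CH:9][CH2:4][C@H:5](Cc2ccncc2)[O:8]1` and the hydrogen member is `[CH2:4]=[CH:9][CH:2]=[CH2:6].c1cc(C[CH:5]=[O:8])ccn1>>c1cc(C[C@@H:5]2[CH2:4][CH:9]=[CH:2][CH2:6][O:8]2)ccn1`. Two bonds form, C4-C5 and C6-O8, so a six-membered ring closes through O8. C9-C2 rises to a double bond and C5-O8 drops to a single bond; C4-C9 and C2-C6 drop to single bonds too. The one change is the group on C6: a methyl group in one member, a hydrogen in the other. That group sits directly on an atom that gains a new bond.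

The forecaster pictured positive charge building up on C6 during the addition. A methyl group on C6 should feed electrons into that charge, and it should also raise the highest occupied orbital of the diene. The forecaster judged that any cost from the methyl group meeting the incoming oxygen would be small. It reasoned that the carbon-oxygen bond would trail the carbon-carbon bond, so that the methyl group would feel only part of the charge. The forecaster expected the methyl member to have the lower barrier, and it expected the electronic gain to be partial.

What follows is electronic energy at ωB97M-V/def2-TZVP on geometries from B3LYP-D3(BJ)/def2-SVP in the gas phase, with each barrier counted from the separated molecules, wherever nothing else is named. The blind forecast that the methyl member would have the lower barrier holds: the barrier in electronic energy above the separated molecules at ωB97M-V/def2-TZVP//B3LYP-D3(BJ)/def2-SVP in the gas phase for the hydrogen member, 24.4 kcal/mol, is higher than that for the methyl member, 20.7 kcal/mol. Turning to the size of the computed gap, the blind forecast of 1.5 kcal/mol for the gap by which the methyl member would lie below the other, both barriers taken in electronic energy above the separated molecules at ωB97M-V/def2-TZVP//B3LYP-D3(BJ)/def2-SVP in the gas phase, came out 2.2 kcal/mol too small. In the calculation, the barrier in electronic energy above the separated molecules at ωB97M-V/def2-TZVP//B3LYP-D3(BJ)/def2-SVP in the gas phase of the methyl member lies 3.7 kcal/mol below that of the hydrogen member.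

Now the two transition states. The methyl group stands on C6, and the bond to look at is C6-O8. In the optimised structures, C6-O8 at the transition state of the methyl member, 2.09 Å, is longer than that bond at the transition state of the hydrogen member, 2.05 Å. By bond order is meant the Wiberg bond order in the IAO basis, at B3LYP-D3(BJ)/def2-SVP. Then comes the other new bond, C4-C5, and how far each new bond has come. The two members are about the same in the C4-C5 distance, the share of its change in bond order that C4-C5 has made and the share of its change in bond order that C6-O8 has made, all at the transition state. On the position along the path, the transition state is central in both members.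

The step ends in the ring `C[C@H]1C=CC[C@H](Cc2ccncc2)O1` for the methyl member and `C1=CC[C@@H](Cc2ccncc2)OC1` for the hydrogen member. For these two products, the reaction energy in electronic energy between the separate, relaxed molecules of the two sides at ωB97M-V/def2-TZVP//B3LYP-D3(BJ)/def2-SVP in the gas phase for the hydrogen member, -29.0 kcal/mol, and that for the methyl member, -29.7 kcal/mol, are about the same. One more pair of barriers closes the comparison: the barrier in electronic energy above the separated molecules at B3LYP-D3(BJ)/def2-SVP in the gas phase for the methyl member, 15.2 kcal/mol, is lower than that for the hydrogen member, 18.5 kcal/mol.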